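`FC(F)[CH2:8][OH:3].C1CC1[N:4]=[CH2:7]`

I start with what is drawn. A difluoromethyl group sits on C8, and C8 also bears O3. O3 carries H3, and C8 carries H8. A cyclopropyl ring sits on N4, the imine nitrogen. C7 is the methylene end of the imine. I write the step out: `FC(F)[CH2:8][OH:3].C1CC1[N:4]=[CH2:7]>>FC(F)[CH:8]=[O:3].C1CC1[NH:4][CH3:7]`.

As drawn, from left to right, this step is an uncatalysed transfer of two hydrogens from an alcohol to an imine.

Now I read the bonds. H8-C8 breaks and O3-H3 breaks. H8-C7 forms and H3-N4 forms. C8-O3 rises to a double bond. C7-N4 drops to a single bond.

What would one expect from these structures? The forecaster reasoned that the uncatalysed step must pay for both breaking bonds at once. It reasoned that the difluoromethyl group on C8 would make H8 less willing to leave as a hydride. It reasoned that the cyclopropyl group on N4 would blunt the imine carbon slightly. Both effects should push the barrier upward. The forecaster argued that reducing the imine should be more favourable than reducing the carbonyl. It judged that the difluoromethyl group would cost energy beside a carbonyl. It concluded that this cost and the lost cyclopropyl conjugation would eat most of the gain and leave the step downhill.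

I commit to a reference point before anything else. Here the level is ωB97M-V/def2-TZVP//B3LYP-D3(BJ)/def2-SVP in the gas phase, energies are told in electronic energy and a barrier is measured from the separated molecules, save where something else is named.

The climb comes out as a barrier of 30.3 kcal/mol at ωB97M-V/def2-TZVP//B3LYP-D3(BJ)/def2-SVP in the gas phase, in electronic energy, above the separated molecules. The blind forecast of 37.0 kcal/mol for the barrier in electronic energy above the separated molecules at ωB97M-V/def2-TZVP//B3LYP-D3(BJ)/def2-SVP in the gas phase proved 6.7 kcal/mol too high.

I keep this saddle point and change the kind of energy, one step at a time. Zero-point energy comes first, with a barrier of 28.9 kcal/mol at ωB97M-V/def2-TZVP//B3LYP-D3(BJ)/def2-SVP in the gas phase, in electronic energy with zero-point energy, above the separated molecules. Enthalpy comes next, with a barrier of 28.3 kcal/mol at ωB97M-V/def2-TZVP//B3LYP-D3(BJ)/def2-SVP in the gas phase, in enthalpy, above the separated molecules.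

I define the next quantity before I use it. The quantity of activation that enters a rate expression is the cost of reaching the saddle point once thermal motion is counted. The harmonic treatment gives a barrier of 40.8 kcal/mol at ωB97M-V/def2-TZVP//B3LYP-D3(BJ)/def2-SVP in the gas phase, in free energy (harmonic, 1 atm), above the separated molecules. The low modes after Grimme give a barrier of 41.9 kcal/mol at ωB97M-V/def2-TZVP//B3LYP-D3(BJ)/def2-SVP in the gas phase, in free energy (low modes after Grimme, 1 atm), above the separated molecules. I change the standard state and read a barrier of 38.9 kcal/mol at ωB97M-V/def2-TZVP//B3LYP-D3(BJ)/def2-SVP in the gas phase, in free energy (harmonic, 1 M), above the separated molecules. The same change for the Grimme treatment gives a barrier of 40.0 kcal/mol at ωB97M-V/def2-TZVP//B3LYP-D3(BJ)/def2-SVP in the gas phase, in free energy (low modes after Grimme, 1 M), above the separated molecules.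

Now I hold the structures still and change the method. One set of structures, the saddle point and the minima on both sides as optimised at B3LYP-D3(BJ)/def2-SVP, gives a barrier in electronic energy above the separated molecules in the gas phase of 18.9 kcal/mol at B3LYP-D3(BJ)/def2-SVP, 27.5 kcal/mol at M06-2X/6-31G(d), 31.1 kcal/mol at M06-2X/def2-TZVP, 18.2 kcal/mol at PBE0-D3(BJ)/def2-SVP and 30.3 kcal/mol at ωB97M-V/def2-TZVP.

I take each against the geometry's own level. First, going from B3LYP-D3(BJ)/def2-SVP to M06-2X/6-31G(d)//B3LYP-D3(BJ)/def2-SVP, in electronic energy in the gas phase, raises the barrier, counted from the separated molecules, by 8.6 kcal/mol. Next, going from B3LYP-D3(BJ)/def2-SVP to M06-2X/def2-TZVP//B3LYP-D3(BJ)/def2-SVP, in electronic energy in the gas phase, raises the barrier, counted from the separated molecules, by 12.2 kcal/mol. Then, going from B3LYP-D3(BJ)/def2-SVP to PBE0-D3(BJ)/def2-SVP//B3LYP-D3(BJ)/def2-SVP, in electronic energy in the gas phase, moves the barrier, counted from the separated molecules, by 0.7 kcal/mol: the two values count as about the same.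

Where does the step lead? I find a reaction energy of 1.1 kcal/mol at ωB97M-V/def2-TZVP//B3LYP-D3(BJ)/def2-SVP in the gas phase, in electronic energy, between the separate, relaxed molecules of the two sides. The blind forecast of -3.0 kcal/mol for the reaction energy in electronic energy between the separate, relaxed molecules of the two sides at ωB97M-V/def2-TZVP//B3LYP-D3(BJ)/def2-SVP in the gas phase proved 4.1 kcal/mol too low. I also get a reaction energy of 10.9 kcal/mol at ωB97M-V/def2-TZVP//B3LYP-D3(BJ)/def2-SVP in the gas phase, in electronic energy, between the minima at the two ends of the path. I note a reaction energy of 11.8 kcal/mol at B3LYP-D3(BJ)/def2-SVP in the gas phase, in electronic energy, between the minima at the two ends of the path.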